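`CCC(=O)[C:1]#[N+:2][S-:5].COC(=O)[C:8]#[N:7]`

Notes to self, groups at the reacting carbons as drawn: C1 carries a propanoyl group, joined through its ketone carbon, and C8 carries a methyl ester group, joined through its carbonyl carbon. The step: `CCC(=O)[C:1]#[N+:2][S-:5].COC(=O)[C:8]#[N:7]>>CCC(=O)[c:1]1[n:2][s:5][c:8](C(=O)OC)[n:7]1`. The step drawn here, read from left to right, is a 1,3-dipolar cycloaddition of a nitrile sulfide to a cyano group.

On the left stand two separate molecules. One is the nitrile sulfide, a chain of C1, N2 and S5, with C1-N2 drawn as a triple bond, a formal plus on N2 and a formal minus on S5, the terminal atom. The other is the ester-bearing nitrile, with N7 as the terminal nitrogen and N7-C8 drawn as a triple bond. On the right stands one molecule with no formal charges, built on a five-membered ring of two carbons, two nitrogens and one sulfur. Two bonds form: C1-N7 joins the nitrile sulfide's carbon to the cyano nitrogen, and S5-C8 joins its sulfur to the cyano carbon. No pair of bonded atoms comes apart, but C1-N2 and N7-C8 are no longer triple on the right, where each is a ring bond. C1 now stands between N2 and N7, and C8 between S5 and N7.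

The energies are electronic, in the gas phase; the geometries come from B3LYP-D3(BJ)/def2-SVP and stay the same at both levels; by reaction energy is meant the difference between the separate, relaxed molecules of the two sides. This step's reaction energy reads -57.2 kcal/mol at B3LYP-D3(BJ)/def2-SVP and -64.8 kcal/mol at ωB97M-V/def2-TZVP, a shift of -7.6 kcal/mol. Among the 68 steps counted for this class, shifts run from -7.8 kcal/mol to -3.8 kcal/mol in eight cases of ten, with a median of -6.1 kcal/mol; this step, one of those counted, lies inside that span. For a further step of this class, take 6.1 kcal/mol off the value at B3LYP-D3(BJ)/def2-SVP, and the result estimates that step's reaction energy at ωB97M-V/def2-TZVP, usually to within 2.3 kcal/mol (how far that span reaches from its median); the margin tells how well the one level can stand in for the other in this class, not how accurate either is. This step by the rule: -57.2 kcal/mol less 6.1 kcal/mol comes to -63.3 kcal/mol, where ωB97M-V/def2-TZVP gives -64.8 kcal/mol, 1.5 kcal/mol away, inside the margin; if the 6.1 kcal/mol is left out, the gap comes to 7.6 kcal/mol.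

How often such an estimate holds was counted on some computed cases of the class; for further cases it may hold less often.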